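Can you walk me along this reaction path, from the reactant end to the product end, and tell me what to look at on the way?

Gladly, and we will take it slowly. We begin at the reactant end, where every bond is as drawn on the left of the reaction: `C[C:5]#[N+:8][N-:7]c1ccccc1.C[C:3]#[CH:9]>>C[c:5]1[n:8][n:7](-c2ccccc2)[cH:9][c:3]1C`. As drawn, from left to right, this step is a 1,3-dipolar cycloaddition of a nitrile imine to an alkyne.

Read the left side atom by atom. In the nitrile imine, C5 carries a methyl group and is joined by a triple bond to N8; N8 is bonded to N7, and N7 carries the phenyl ring. In the alkyne, C3 carries a methyl group and is joined by a triple bond to C9, and C9 carries the one hydrogen.

Now turn to the right side. The molecule drawn there holds a five-membered ring, with the phenyl ring on one of its two nitrogens and methyl groups on two of its carbons. Walk around that ring and you meet C5, N8, N7, C9 and C3 in turn, and the walk closes back at C5. Two bonds form, C5-C3 and N7-C9. Each joins an end of the three-atom chain to an end of the alkyne. C5-N8 and C3-C9, drawn triple on the left, are ring bonds on the right. The two methyl groups stand on neighbouring ring atoms, and C9 keeps its hydrogen.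

That is all the drawing tells us. What it leaves open is how the energy runs along the way, and for that we turn to the calculation. One convention for all that comes: the setting, unless another is named: electronic energy, B3LYP-D3(BJ)/def2-SVP, the gas phase, with a barrier measured from the complex of the two partners. Likewise, charges are IAO charges and bond orders are Wiberg bond orders in the IAO basis.

Keep your eye on the pair of atoms C5 and C3 and the pair N7 and C9. 2% into the stretch of the path in which the bonds change, the electronic energy at B3LYP-D3(BJ)/def2-SVP in the gas phase stands at 7.7 kcal/mol above the complex of the two partners; C5-C3 is 2.62 Å long (bond order 0.07), N7-C9 is 2.60 Å long (0.07).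

Where does the transition state lie? The transition state comes at 21% of the stretch of the path in which the bonds change.

How high does it stand? The calculation gives a barrier of 10.8 kcal/mol in electronic energy above the complex of the two partners at B3LYP-D3(BJ)/def2-SVP in the gas phase. Beside that comes a barrier of 12.9 kcal/mol in electronic energy above the complex of the two partners at ωB97M-V/def2-TZVP//B3LYP-D3(BJ)/def2-SVP in the gas phase.

And how far have C5-C3 and N7-C9 come there? At the transition state the two forming bonds stand, on average, at 16% of their change in bond order; under 40% counts as early and over 60% as late, so it is early; the per cent of the stretch measures something else, the place on the way.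

Along the path the bonds change in one stage.

Return to C5 and C3, and to N7 and C9. 49% into the stretch of the path in which the bonds change, the electronic energy at B3LYP-D3(BJ)/def2-SVP in the gas phase stands at 5.6 kcal/mol below the complex of the two partners; C5-C3 is 1.90 Å long (bond order 0.70), N7-C9 is 2.15 Å long (0.54).

From the point at 49% of that stretch the energy has 94.9 kcal/mol yet to fall to the minimum at the product end of the path. The step as a whole shows a reaction energy of -100.5 kcal/mol in electronic energy between the minima at the two ends of the path at B3LYP-D3(BJ)/def2-SVP in the gas phase.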